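`O=C1CC[N+:5](=[CH2:7])[N-:2]1.CO[CH:9]=[CH2:6]>>CO[C@H:9]1[CH2:7][N:5]2CCC(=O)[N:2]2[CH2:6]1`

`O=C1CC[N+:5](=[CH2:7])[N-:2]1.C1CC1[CH:9]=[CH2:6]>>O=C1CC[N:5]2[CH2:7][C@H:9](C3CC3)[CH2:6][N:2]12`

The two reactions drawn here belong to one class: read from left to right, each is a 1,3-dipolar cycloaddition of an azomethine imine to an alkene.

The single change between the two structures is the group on C9, the alkene carbon that becomes one end of a new carbon-carbon bond: the methoxy member carries a methoxy group there, bound through oxygen, and the cyclopropyl member a cyclopropyl ring, bound through one of its three carbons. The azomethine imine is the same molecule in both reactions. It is a five-membered ring of N2, N5, two methylene carbons and a carbonyl carbon, with a formal negative charge on N2, which is bonded to the carbonyl carbon, and a formal positive charge on N5, which carries the exocyclic methylene C7 through a double bond. The other alkene carbon, C6, is a terminal methylene. In both members C7-C9 forms and N2-C6 forms; C7-N5 drops to a single bond, C9-C6 drops to a single bond, and no bond breaks as drawn. Each product is neutral and bicyclic: a new five-membered ring of N5, C7, C9, C6 and N2 shares the N2-N5 bond with the old ring, and C9 is a stereocentre.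

Gaps of 1.0 kcal/mol or less are left uncalled; electronic energy and the gas phase apply to every barrier here; a barrier means, for both members, the height above the separated molecules; each structure is the one optimised at B3LYP-D3(BJ)/def2-SVP, whatever the level of its energy.

At B3LYP-D3(BJ)/def2-SVP one finds a barrier of 11.0 kcal/mol for the methoxy member and of 7.7 kcal/mol for the cyclopropyl member, a gap of 3.3 kcal/mol with the cyclopropyl member as the lower.

The methoxy member's barrier stands at 15.7 kcal/mol and the cyclopropyl member's at 12.3 kcal/mol at B3LYP-D3(BJ)/def2-TZVP: the cyclopropyl member has the lower barrier, by 3.4 kcal/mol.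

Going from B3LYP-D3(BJ)/def2-SVP to B3LYP-D3(BJ)/def2-TZVP, the barrier of the methoxy member moves by +4.7 kcal/mol, that of the cyclopropyl member by +4.6 kcal/mol; taken as the cyclopropyl member's barrier less the methoxy member's, the gap is -3.3 kcal/mol at B3LYP-D3(BJ)/def2-SVP and -3.4 kcal/mol at B3LYP-D3(BJ)/def2-TZVP, a move of 0.1 kcal/mol.

For the 105 pairs counted in this class, which 134 reactions make up, a gap moves by 0.4 kcal/mol in the median where a barrier moves by 4.7 kcal/mol (sizes alone), and by 0.8 kcal/mol or less in eight pairs of ten; of the 79 pairs whose gap is called at B3LYP-D3(BJ)/def2-SVP, the order at B3LYP-D3(BJ)/def2-TZVP is the same in 71, the reverse in 1 and too close to call in 7; the class's count takes in this pair too.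

With a further pair of the class in view, the gap at B3LYP-D3(BJ)/def2-TZVP is usually found within 0.8 kcal/mol of the gap at B3LYP-D3(BJ)/def2-SVP; against a gap's 0.4 kcal/mol, a barrier's own median move is 4.7 kcal/mol: twice as much or more; how true either level is lies outside these numbers.

The gap of this pair moves by 0.1 kcal/mol, which lies within the 0.8 kcal/mol that covers eight cases of ten; the cyclopropyl member has the lower barrier at B3LYP-D3(BJ)/def2-SVP and at B3LYP-D3(BJ)/def2-TZVP alike: the order holds.

How often such an estimate holds was counted on some computed cases of the class; for further cases it may hold less often.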